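In `C/[C-:8]=[N+:4](\C)[C:3]#N` the cationic nitrogen N4 carries a methyl group and the cyano carbon C3, and it is joined by a double bond to the anionic carbon C8. In the step `C/[C-:8]=[N+:4](\C)[C:3]#N>>C/[C:8]([C:3]#N)=[N:4]\C` the cyano group moves from nitrogen to the neighbouring carbon: N4-C3 breaks and C8-C3 forms, and the three reacting atoms make up a ring of three atoms at the transition state. The second member, `[H]/[C-:8]=[N+:4](\C)[C:3]#N`, has a hydrogen on C8 where the other has a methyl group, and gives `C/N=C/C#N` by the same shift. The varied group therefore sits directly on an atom that receives a new bond.

The forecaster reasoned that a methyl group on a carbanionic centre would push electron density toward an atom already oversupplied, so that the methyl reactant should start from a raised position. It reasoned further that the negative charge on C8 would be spent as the cyano group migrates, and that C8 should take on some carbene-like character at the transition state. A methyl group was thought to support such a centre. The forecaster judged that the added group next to a linear cyano group would stand little in the way. The methyl member was therefore expected to have the barrier that lies below the other.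

For the energies, the level is ωB97M-V/def2-TZVP//B3LYP-D3(BJ)/def2-SVP in the gas phase and the energies are given in electronic energy, unless something else is named; a barrier is counted from the minimum at the reactant end of the path. As to which member lies below: the blind forecast that the methyl member would have the lower barrier holds: the barrier in electronic energy above the minimum at the reactant end of the path at ωB97M-V/def2-TZVP//B3LYP-D3(BJ)/def2-SVP in the gas phase for the methyl member, 34.8 kcal/mol, is lower than that for the hydrogen member, 38.8 kcal/mol. The barrier in electronic energy above the minimum at the reactant end of the path at ωB97M-V/def2-TZVP//B3LYP-D3(BJ)/def2-SVP in the gas phase of the methyl member lies 4.0 kcal/mol below that of the hydrogen member. On the size of that gap, the blind forecast of 3.0 kcal/mol for the gap by which the methyl member would lie below the other, both barriers taken in electronic energy above the minimum at the reactant end of the path at ωB97M-V/def2-TZVP//B3LYP-D3(BJ)/def2-SVP in the gas phase, came out 1.0 kcal/mol too small, which counts as a hit.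

The transition states come next, and for them bond orders are Wiberg bond orders in the IAO basis and charges are IAO charges, at B3LYP-D3(BJ)/def2-SVP. The bond at the substituted carbon is C8-C3, set against N4-C3. In the calculation, at the transition state of the methyl member, C8-C3 is further along than N4-C3, and C8-C3 is further along than N4-C3 at the transition state of the hydrogen member. Along the path, the transition state is early in both members. The atom that bears the varied group is C8, and here the charge on C8 at the transition state of the methyl member, 0.05 e, is more positive than that at the transition state of the hydrogen member, -0.09 e. Its neighbour in the ring shows a charge of -0.10 e on N4 at the transition state of the methyl member and a charge of -0.08 e on N4 at the transition state of the hydrogen member. Beyond these charges, the two members are about the same in the mean share of their change in bond order that the two forming and breaking bonds have made, the charge on C3 and the synchronicity, all at the transition state. At the end of the step, the reaction energy in electronic energy between the minima at the two ends of the path at ωB97M-V/def2-TZVP//B3LYP-D3(BJ)/def2-SVP in the gas phase for the methyl member, -48.2 kcal/mol, is higher than that for the hydrogen member, -50.1 kcal/mol. With the energies taken at the geometry's own level, the computed values are a barrier of 31.1 kcal/mol in electronic energy above the minimum at the reactant end of the path at B3LYP-D3(BJ)/def2-SVP in the gas phase for the methyl member and a barrier of 35.0 kcal/mol in electronic energy above the minimum at the reactant end of the path at B3LYP-D3(BJ)/def2-SVP in the gas phase for the hydrogen member.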